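The methyl member: `N#C[C:4]1=[CH:5]CCC1=O.C[C:6](=[O:1])[O:8][OH:10]>>N#C[C@:4]12C(=O)CC[C@H:5]1[O:10]2.C[C:6]([OH:1])=[O:8]`. The trifluoromethyl member: `N#C[C:4]1=[CH:5]CCC1=O.FC(F)(F)[C:6](=[O:1])[O:8][OH:10]>>N#C[C@:4]12C(=O)CC[C@H:5]1[O:10]2.FC(F)(F)[C:6]([OH:1])=[O:8]`. One class holds both reactions shown: taken from left to right as drawn, either one is an epoxidation of an alkene by a peracid (the Prilezhaev reaction).

Only one thing separates the two drawings: the group on C6 is a methyl group in the methyl member and a trifluoromethyl group in the trifluoromethyl member. The alkene partner is one and the same molecule in both: a five-membered ring carrying a ketone and a cyano group. In it the cyano group stands on C4, and C4 is double-bonded to C5, which carries one hydrogen. The other partner on the left-hand side is the peracid: C6 has a double bond to O1 and a single bond to O8, O8 is joined to O10, and O10 carries H10. On the right-hand side stand two molecules, an epoxide and a carboxylic acid. In the epoxide, O10 bridges C4 and C5; in the carboxylic acid, the former H10 is on O1. The bond changes are the same in both reactions. New on the right-hand side are C4-O10, C5-O10 and H10-O1. Gone are O10-H10 and O10-O8. C4-C5 drops to a single bond, as does C6-O1, and O8-C6 rises to a double bond. The changed group is bonded directly to C6, an atom whose bonds change, on both sides. On the left-hand side it belongs to the peracid that holds O10. On the right-hand side it belongs to the carboxylic acid, and the epoxide with C4, C5 and O10 is a separate molecule that carries neither group.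

One definition serves both members: right-hand side less left-hand side, taken between the separate, relaxed molecules of the two sides; lower means further towards the negative; at 1.0 kcal/mol or less apart, two reaction energies are too close to call; the four reaction energies are electronic energies, computed for the gas phase; reactants and products keep the structures optimised at B3LYP-D3(BJ)/def2-SVP, at whichever level their energy is computed. The methyl member has a reaction energy of -38.1 kcal/mol at B3LYP/def2-SVP, the trifluoromethyl member one of -41.6 kcal/mol; the trifluoromethyl member's reaction energy is the lower of the two, by 3.5 kcal/mol. The reaction energies at B3LYP-D3(BJ)/def2-SVP are -38.3 kcal/mol (the methyl member) and -41.8 kcal/mol (the trifluoromethyl member), so that the trifluoromethyl member lies 3.5 kcal/mol lower. Run the trifluoromethyl member's reaction forwards and the methyl member's backwards, on paper: the energy of that exchange is the trifluoromethyl member's reaction energy less the methyl member's. As the level changes, the methyl member's reaction energy shifts by -0.2 kcal/mol, the trifluoromethyl member's by -0.2 kcal/mol; the difference is -3.5 kcal/mol both times: unchanged to the tenth. For 570 pairs from 412 reactions of the class, signs aside, the median is 0.1 kcal/mol for a reaction energy's shift and 0.1 kcal/mol for a difference's change, and 0.2 kcal/mol bounds the change in eight pairs out of ten; 315 pairs can be ranked at B3LYP/def2-SVP, and at B3LYP-D3(BJ)/def2-SVP the ranking is unchanged in 309, reversed in none and lost, as too close, in 6; this pair was itself counted. For one more pair from the class, the difference at B3LYP/def2-SVP serves as the estimate at B3LYP-D3(BJ)/def2-SVP, to within 0.2 kcal/mol eight times out of ten; the lower member stays the lower in 309 of 315 pairs that can be ranked; in this class one reaction energy alone shifts no more than a difference changes: 0.1 kcal/mol against 0.1 kcal/mol in the median; the 0.2 kcal/mol reflects how the differences scatter, not how accurate either level is. In this pair the difference is the same to the tenth at both settings, within the rule's 0.2 kcal/mol; the ranking is the same both times: the trifluoromethyl member lies lower at B3LYP/def2-SVP and at B3LYP-D3(BJ)/def2-SVP.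

How often such an estimate holds was counted on some computed cases of the class; for further cases it may hold less often.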